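`[RhH2+:6]<-1<-2(<-[P:3](CCC[P:5]1(c1ccccc1)c1ccccc1)(c1ccccc1)c1ccccc1)(<-[OH]C)<-[CH2:1]=[CH:4]2CCN/C(NCCCCN)=N/[H]`

Same on both sides: P3 and P5 stay on Rh6 with their phenyl groups and their bridge of methylene carbons, the hydroxyl oxygen stays on the metal, and the chain off C4, with its guanidine and terminal amine, rides along untouched. The step itself: `[RhH2+:6]<-1<-2(<-[P:3](CCC[P:5]1(c1ccccc1)c1ccccc1)(c1ccccc1)c1ccccc1)(<-[OH]C)<-[CH2:1]=[CH:4]2CCN/C(NCCCCN)=N/[H]>>[RhH+:6]<-1(<-[OH]C)([C@H:4]([CH3:1])CCN/C(NCCCCN)=N/[H])<-[P:3](c2ccccc2)(c2ccccc2)CCC[P:5]1(c1ccccc1)c1ccccc1`. What happens here is an insertion of an alkene into one rhodium-hydrogen bond of a cationic dihydride. The ligands of Rh6 at the start include bis(diphenylphosphino)propane and methanol, and besides H6 the metal holds another hydride and the side-on alkene C1-C4. The complex is a cation with one charge, taken without a counterion. At the start the alkene is already lined up with the bond from Rh6 to H6. C1-H6 forms while Rh6-H6 and Rh6-C1 turn into an agostic contact. This is a single step of the cycle, from a complex taken as already formed. Forms with the ligands rearranged were not computed. A neural network potential named OrbMol v2 provided the coordinates and energies.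

The forecaster saw the drawing, the type of step and a note on the start, and no number. The forecaster read the metal as a cationic, electron-poor rhodium centre and took the side-on alkene to be strongly polarised. It reasoned that H6 could slip to the terminal carbon C1 through a compact saddle with little reorganisation, as a spherical hydrogen keeps bonding to both the metal and C1 along the whole path. That pointed to a low barrier, pushed up somewhat by lost electron donation from metal to alkene and by the bite of the diphosphine, whose phenyl groups crowded the plane of insertion. On the product side it worried about a secondary alkyl at C4 carrying the long chain beside those phenyl groups, and about an unsaturated cation that had lost a coordination site, perhaps partly eased by an agostic contact from the new methyl group. It treated methanol as a weakly held bystander. Even so, it judged that gaining a strong carbon-hydrogen bond and a metal-carbon bond, at the expense of a metal-hydrogen bond and the alkene pi bond, kept the step moderately downhill, with a fairly early saddle where Rh6-H6 had stretched only a little.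

Now the calculation. OrbMol v2 imitates ωB97M-V/def2-TZVPD; a small network trained at that level on like steps corrected its electronic energies. Electronic energies hold no zero-point energy, while a hydrogen moves in this step. Energies are gas-phase electronic energy, counted from the starting minimum. The insertion has to clear a 4.1 kcal/mol barrier. The barrier is that of a single initial conformer. For the barrier the guess stood at 7.5 kcal/mol, 3.4 kcal/mol too high. The second minimum sits 1.3 kcal/mol below the first. The guess for the end minus the start, -6.0 kcal/mol, was 4.7 kcal/mol too low.

Follow the migrating hydrogen first. In the first minimum Rh6-H6 is 1.58 Å, at the saddle point 1.62 Å, in the second minimum 1.86 Å. The forecast of 1.69 Å for Rh6-H6 at the saddle point lay 0.07 Å too long. The angle Rh6-H6-C1 goes from 70° through about 90° in the transition structure to 97°. The saddle-point length of C1-H6 is left out, as the method fixes it less well. C1-H6 is 1.18 Å in the second minimum.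

Next, the carbons around the metal. Rh6-C1 passes from 2.28 Å through 2.24 Å at the saddle point to 2.33 Å. At the saddle point C4-C1 stands at 1.42 Å; it is 1.37 Å in the first minimum and 1.49 Å in the second minimum. Rh6-C4 is 2.16 Å at the transition state and 2.07 Å in the second minimum.

Last, the phosphorus atoms. Rh6-P3 goes from 2.27 Å through 2.33 Å in the transition state to 2.38 Å. Rh6-P5 comes to 2.34 Å in the transition structure, against 2.39 Å in the first minimum and 2.25 Å in the second minimum.

At the end C1 is a methyl group and C4 is the carbon on Rh6, with the chain still attached. At the end H6 and C1 are held by Rh6 in an agostic contact that is not drawn.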